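The diazo compound `C[C:9](C)=[N+:3]=[N-:8]` carries two methyl groups on its carbon C9, which is joined by a double bond to N3, and N3 is joined by a double bond to the terminal nitrogen N8; N3 bears a formal positive charge and N8 a formal negative charge. The alkene `CS(=O)(=O)[C:4](C)=[CH2:6]` has a methyl group and a methylsulfonyl group on C4, and its other alkene carbon, C6, is an unsubstituted methylene end. The two molecules combine into the single product `CS(=O)(=O)[C@:4]1(C)[C:9](C)(C)[N:3]=[N:8][CH2:6]1`. The step drawn here, read from left to right, is a 1,3-dipolar cycloaddition of a diazo compound to an alkene. Two bonds form: C9-C4 joins the diazo carbon to the substituted alkene carbon, and N8-C6 joins the terminal nitrogen to the methylene end. No bond breaks as drawn: C9-N3 drops to a single bond, and C4-C6 drops to a single bond. The product carries no formal charge on N3 or N8. Its new ring contains five atoms, in the sequence C4, C9, N3, N8, C6. The substituted carbons C4 and C9 are neighbours in this ring, and each is bonded to four non-hydrogen atoms. C4 is a stereocentre in the product, drawn in one configuration; neither reactant contains a stereocentre. A single level serves throughout, B3LYP-D3(BJ)/def2-SVP in the gas phase, for geometries and harmonic frequencies too; the class is one in which two molecules become one; both reaction energies are taken between the separate, relaxed molecules of the two sides, the reactant side's energy being taken off the product side's; 298.15 K, every species an ideal gas at 1 atm. This step's reaction energy is -36.0 kcal/mol in electronic energy and -15.7 kcal/mol in free energy: a correction of +20.3 kcal/mol. By itself the entropy term is +16.9 kcal/mol: of two molecules' translation and rotation only one molecule's is left in the product; the rest of the correction, +3.4 kcal/mol, is zero-point energy and thermal enthalpy. For the 22,021 computed steps of whatever class in which two molecules become one, the largest with 28 non-hydrogen atoms, around a median of +18.1 kcal/mol, four in five of the corrections lie from +16.1 kcal/mol to +19.7 kcal/mol; without a class to go by, the estimate is the electronic reaction energy plus 18.1 kcal/mol, give or take 2.0 kcal/mol. That count is mostly of cycloadditions, though, and a whole class of any kind can lie outside its margin, often at about 15 kcal/mol. In this one class 719 steps are counted: median correction +18.4 kcal/mol, four fifths of them between +17.2 kcal/mol and +19.5 kcal/mol; this step's own correction lies over that range. The finer rule puts the reaction energy in free energy of a further step of the class at its electronic reaction energy plus 18.4 kcal/mol, margin 1.2 kcal/mol (how far that range reaches from its median); it is the correction's spread that the margin measures: how accurate the reaction energy is at this level is another matter. On this step, by the count of molecules alone, -36.0 kcal/mol plus 18.1 kcal/mol gives -17.9 kcal/mol, 2.2 kcal/mol from the computed -15.7 kcal/mol: outside the count's margin of 2.0 kcal/mol. By the class's median, -36.0 kcal/mol plus 18.4 kcal/mol, the estimate for this step is -17.6 kcal/mol: a gap of 1.9 kcal/mol to the computed -15.7 kcal/mol, outside the class's margin of 1.2 kcal/mol; of the two the class's rule lands nearer.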